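`C1C[N+:4]([O-:6])=[CH:8]C1.CN(C)[C:3]#[N:5]`

Two bonds are to be made, C8-N5 and O6-C3, and the multiple bonds C8-N4 and N5-C3 are to give way to them, in the reaction `C1C[N+:4]([O-:6])=[CH:8]C1.CN(C)[C:3]#[N:5]>>CN(C)[C:3]1=[N:5][C@@H:8]2CCC[N:4]2[O:6]1`.

As drawn, from left to right, this step is a 1,3-dipolar cycloaddition of a nitrone to a cyano group.

What are the two molecules on the left? The nitrone `[O-:6][N+:4]1=[CH:8]CCC1` is a five-membered ring with one nitrogen, N4. N4 carries O6 and a formal positive charge, O6 bears a formal negative charge, and a double bond joins C8 to N4. C8 is the ring carbon with one hydrogen. In `CN(C)[C:3]#[N:5]` the cyano group consists of C3 and N5, held by a triple bond, and C3 carries a dimethylamino group.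

Which atom of the cyano group bonds to which end of the nitrone? N5 bonds to the carbon end, C8, and C3 bonds to the oxygen end, O6.

What becomes of the multiple bonds? C8-N4 drops to a single bond. N5-C3, a triple bond on the reactant side, stands as a double bond on the product side.

What is the molecule on the right? The product `CN(C)[C:3]1=[N:5][C@@H:8]2CCC[N:4]2[O:6]1` consists of two five-membered rings that share C8 and N4. The new ring holds O6, C3, N5, C8 and N4. The product has no formal charges, and C8 is a stereocentre, drawn as one configuration.

Everything here is at B3LYP-D3(BJ)/def2-SVP in the gas phase, the geometries and harmonic frequencies too; both reaction energies are differences between the separate, relaxed molecules of the two sides, product side less reactant side; throughout this class two molecules become one; for the free energies every species is an ideal gas at 1 atm and 298.15 K; the entropy term is minus the temperature times the change of entropy, product side less reactant side, a plus sign for entropy lost.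

This step has an electronic reaction energy of -35.4 kcal/mol; in free energy it stands at -18.5 kcal/mol: a correction of +16.9 kcal/mol.

+14.2 kcal/mol is the entropy term by itself: two freely moving molecules have become one, which trades translation and rotation for vibration; the remaining +2.7 kcal/mol of the correction comes from zero-point energy and thermal enthalpy.

Whatever the class, over 30,148 computed steps in which two molecules become one, the largest with 28 non-hydrogen atoms, the corrections centre on a median of +18.1 kcal/mol, with four in five between +16.0 kcal/mol and +19.8 kcal/mol; where no class is known, the rule by the count of molecules serves: add 18.1 kcal/mol to the electronic reaction energy and keep a margin of 2.1 kcal/mol. The margin is too narrow for some kinds of joining, though, whose correction is only about 15 kcal/mol.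

In this class by itself 69 steps are counted: a median correction of +16.5 kcal/mol, with four in five from +15.8 kcal/mol to +17.2 kcal/mol; this step's own correction lies inside that range.

Knowing the class sharpens the estimate: add 16.5 kcal/mol to the electronic reaction energy of a further step to reach the one in free energy, margin 0.7 kcal/mol, that range's farthest reach from its median, which covers at least four in five of the counted steps; a margin here is on the correction alone, not on the reaction energy's own accuracy.

The rule by the count of molecules, worked on this step, gives -17.3 kcal/mol where the calculation has -18.5 kcal/mol: 1.2 kcal/mol apart, inside that rule's margin of 2.1 kcal/mol.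

The class's rule, worked likewise: -35.4 kcal/mol plus 16.5 kcal/mol gives -18.9 kcal/mol, and that lies 0.4 kcal/mol from the computed -18.5 kcal/mol, inside the class's margin of 0.7 kcal/mol; on this step the class's rule is the closer of the two.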